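The problem: `C[C@@:1]1(O)C[C@@H:8]1[CH2:6][OH:9]>>C[C:1](O)(C[CH:8]=[CH2:6])[OH:9]` is a single step in which a hydroxyl group changes its carbon while a three-membered ring opens. How high is the barrier, and which of C1-C8 and C1-O9 is further along at the transition state? The convention for the answer is this: unless something else is named, an energy here is an electronic energy at B3LYP-D3/TZVP in the gas phase, and a barrier is counted from the reactant as the data set optimised it on its own. Bond orders and charges are ours, at B3LYP-D3(BJ)/def2-SVP on the geometries of the RGD1 data set; the energies are that set's own, at B3LYP-D3/TZVP; the set assigned the saddle point to this reaction with a trained classifier, and it reports no path followed from it at a DFT level.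

Which bonds change? In the reactant `C[C@@:1]1(O)C[C@@H:8]1[CH2:6][OH:9]`, C1 is a ring carbon that bears a methyl group and a hydroxyl group. C8 is the neighbouring ring carbon, and it bears the hydroxymethyl group made of C6 and O9. In the product `[CH2:6]=[CH:8]C[C:1](C)(O)[OH:9]`, O9 sits on C1, which now carries two hydroxyl groups, and the ring is gone. Three bonds are to be named. C1-O9 forms. C1-C8 breaks. C6-O9 breaks. The bond C8-C6 rises to a double bond.

What kind of transition state is this? The reacting atoms C1, C8, C6 and O9 make a ring of four atoms, so the oxygen has to reach C1 while it is held near C6.

What would one expect from the structures alone? The forecaster reasoned that a four-centred shift should be costly. It thought that two features would ease it. The forecaster argued that the ring bond would be cheap to stretch. It reasoned that positive character growing on C1 would be steadied by the lone pair of the hydroxyl oxygen attached there. The forecaster judged that parting a carbon-oxygen bond with no solvent to support separated charge would keep the barrier up. For the geometry, the forecaster pictured the ring bond as largely broken, and it expected the new bond to oxygen to be only partly made.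

How high is the barrier? The calculation gives a barrier in electronic energy at B3LYP-D3/TZVP in the gas phase (above the reactant as the data set optimised it on its own) that comes to 62.2 kcal/mol. On this height: the blind forecast of 42.0 kcal/mol for the barrier in electronic energy at B3LYP-D3/TZVP in the gas phase (above the reactant as the data set optimised it on its own) came out 20.2 kcal/mol too low.

Where does the product lie? The calculation gives a -17.3 kcal/mol reaction energy in electronic energy at B3LYP-D3/TZVP in the gas phase (between the molecules of the two sides, each as the data set optimised it on its own). For the back reaction it gives a 79.5 kcal/mol reverse barrier in electronic energy at B3LYP-D3/TZVP in the gas phase (above the product as the data set optimised it on its own).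

What are the distances in the four-membered ring? The saddle point shows 2.21 Å for C1-O9 and 2.47 Å for C1-C8 and 1.64 Å for C6-O9 at the transition state. On the bond to oxygen: the forecast of 2.10 Å for C1-O9 came out 0.11 Å too short, which counts as a hit. On the ring bond: the forecast of 2.05 Å for C1-C8 came out 0.42 Å too short.

How far has each bond changed? A word on the measures: the bond orders are of Wiberg's kind, in the IAO basis and the charges are IAO charges, at B3LYP-D3(BJ)/def2-SVP on the data set's geometries. On the ring bond and the new bond: C1-C8 stands at 83% of its change in bond order at the transition state, and C1-O9 stands at 28% of its change in bond order. On the old bond to oxygen: C6-O9 stands at 30% of its change in bond order. On the two bonds to oxygen: C6-O9 and C1-O9 are about equally far along at the transition state. The bond that becomes the alkene shows a C8-C6 bond order of 1.30 at the transition state.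

Where does the charge sit? The calculation gives a charge of 0.40 e on C1 and a charge of -0.44 e on C8. The migrating oxygen carries a charge of -0.58 e on O9.

In short: a barrier of 62.2 kcal/mol in electronic energy at B3LYP-D3/TZVP in the gas phase (above the reactant as the data set optimised it on its own); C1-C8 further along than C1-O9 at the transition state.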